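`CO[C:5](C)=[C:9]=O.FC(F)[CH:1]=[O:8]>>CO[C@@:5]1(C)[C:9](=O)[O:8][C@@H:1]1C(F)F`

`CC(C)[C:5](C)=[C:9]=O.FC(F)[CH:1]=[O:8]>>CC(C)[C@:5]1(C)[C:9](=O)[O:8][C@H:1]1C(F)F`

The two reactions shown share their class: either one, taken from left to right as drawn, is a [2+2] cycloaddition of a ketene with a carbonyl compound to a beta-lactone.

Same in both the methoxy member (drawn first) and the isopropyl member (drawn second): the left-hand side holds two separate molecules, a ketene and an aldehyde. The ketene supplies C5 and C9; the aldehyde supplies C1 and O8, and C1 bears the difluoromethyl group. The right-hand side holds one molecule, a beta-lactone with a four-membered ring. That ring runs C5, C9, O8, C1 and back to C5.

Two bonds on the right-hand side are absent on the left-hand side: C5-C1 forms, and C9-O8 forms. Two double bonds of the left-hand side are gone as double bonds: C5-C9 drops to a single bond, and C1-O8 drops to a single bond. All four atoms stay bonded to their old partners.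

The one group that changes is the substituent on C5: a methoxy group in the methoxy member, an isopropyl group in the isopropyl member. On both sides it sits directly on C5, an atom whose bonds change. On the left-hand side that places it next to C9, with C1 in the other molecule. On the right-hand side C5 is a ring atom, and the group is next to both C9 and C1.

Only the kind of energy changes; level and medium stay B3LYP-D3(BJ)/def2-SVP and the gas phase; a difference of 1.0 kcal/mol or less is too close to call; above that, the lower reaction energy is the more negative or less positive one; reactants and products keep the structures optimised at B3LYP-D3(BJ)/def2-SVP, where their harmonic frequencies are computed as well; right-hand side less left-hand side, taken between the separate, relaxed molecules of the two sides: that is either member's reaction energy; each free energy is that of ideal gases at 1 atm and 298.15 K; both reactions join two molecules into one; the entropy lost with the free motion of two molecules enters only the free energy, with a plus sign.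

For the reaction energy in electronic energy the calculation returns -46.7 kcal/mol for the methoxy member and -41.0 kcal/mol for the isopropyl member; the difference comes to 5.7 kcal/mol, and the lower value belongs to the methoxy member.

Taken in free energy, the reaction energy is -27.8 kcal/mol in the methoxy member's case and -21.6 kcal/mol in the isopropyl member's; the two differ by 6.2 kcal/mol, with the methoxy member the lower.

Run the isopropyl member's reaction forwards and the methoxy member's backwards, on paper: the energy of that exchange is the isopropyl member's reaction energy less the methoxy member's.

The shifts from electronic energy to free energy are +18.9 kcal/mol (the methoxy member) and +19.4 kcal/mol (the isopropyl member); with its sign, the difference is +5.7 kcal/mol before and +6.2 kcal/mol after the change, 0.5 kcal/mol apart.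

In this class, where 461 pairs of 357 reactions are counted, 0.3 kcal/mol is the median size of a difference's change, 18.1 kcal/mol that of a reaction energy's shift; in eight pairs out of ten the change is 0.7 kcal/mol or less; 393 pairs can be ranked in electronic energy, and in free energy the ranking is unchanged in 378, reversed in none and lost, as too close, in 15; this pair was itself counted.

Looking ahead to the next pair of this class, the difference in electronic energy serves as the estimate in free energy, to within 0.7 kcal/mol eight times out of ten; the ranking is kept in 378 of 393 ranked pairs; one reaction energy alone shifts by 18.1 kcal/mol in the median, at least double the 0.3 kcal/mol of a difference; the accuracy of the harmonic treatment is not what these counts test.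

This pair's own difference changes by 0.5 kcal/mol between the two settings, within the rule's 0.7 kcal/mol; the ranking is the same both times: the methoxy member lies lower in electronic energy and in free energy.

How often such an estimate holds was counted on some computed cases of the class; for further cases it may hold less often.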